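Look at the bonds before you look at anything else. In `C/[C:5](O)=[C:9](/O)[CH:6](O)[CH:8]=O>>C[C:5](O)([CH:8]=O)/[C:9](O)=[CH:6]/O` one bond forms, C5-C8, and one bond breaks, C6-C8. Which other reactions change the same bonds? Keep that question in mind; you will need it once the case itself is clear.

Read the reactant `C/[C:5](O)=[C:9](/O)[CH:6](O)[CH:8]=O` slowly. C8 is the carbon of the aldehyde group, and it hangs on C6, a carbon that also bears a hydroxyl group and a hydrogen. C6 is joined to C9, and C9 is drawn with a double bond to C5. C5 carries a methyl group and a hydroxyl group, and C9 carries a hydroxyl group of its own. Now read the product `C[C:5](O)([CH:8]=O)/[C:9](O)=[CH:6]/O`. The aldehyde group stands on C5, and the double bond is drawn between C9 and C6. So the aldehyde carbon walks from one end of a chain of three carbons to the other end, while C9-C5 drops to a single bond and C6-C9 rises to a double bond. How many atoms are involved at the saddle point? The reacting atoms C5, C9, C6 and C8 form a ring of four atoms there.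

What does such a walk cost? You need a convention for that: unless something else is named, an energy here is an electronic energy at ωB97M-V/def2-TZVP on geometries from B3LYP-D3(BJ)/def2-SVP in the gas phase, and a barrier is counted from the minimum at the reactant end of the path. For this migration the calculation finds a barrier of 54.9 kcal/mol in electronic energy above the minimum at the reactant end of the path at ωB97M-V/def2-TZVP//B3LYP-D3(BJ)/def2-SVP in the gas phase. And where does the product end lie against the reactant end? The two minima are separated by a reaction energy of 0.8 kcal/mol in electronic energy between the minima at the two ends of the path at ωB97M-V/def2-TZVP//B3LYP-D3(BJ)/def2-SVP in the gas phase.

Now back to the opening question. What makes a set of reactions one class here?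

The class is defined by the bonds that form, break and change their bond order (C5-C8 forms, C6-C8 breaks, and C6-C9 and C9-C5 change their bond order), by one reactant molecule and by the RGD1 data set, computed anew at B3LYP-D3(BJ)/def2-SVP; nothing else is shared by rule. The numbers of the class are counted over 55 of the reactions of this class from the RGD1 data set that we have computed anew, each with a path of our own that joins its two ends.

Where does the middle of these barriers lie? The count yields a median barrier of the class of 66.0 kcal/mol in electronic energy above the minimum at the reactant end of the path. How wide is the spread? At one end stands a 10th-percentile barrier of the class of 47.8 kcal/mol, and at the other end a 90th-percentile barrier of the class of 89.3 kcal/mol. The energy change from end to end has a median reaction energy of the class of 6.2 kcal/mol in electronic energy.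

How good is the card as a forecaster for our molecule? Here is the test: the class card's estimate of 66.2 kcal/mol for the barrier in electronic energy above the minimum at the reactant end of the path at ωB97M-V/def2-TZVP//B3LYP-D3(BJ)/def2-SVP in the gas phase, made without this reaction, came out 11.3 kcal/mol too high. What is the card's record over its own set? It carries a mean absolute error of 13.1 kcal/mol for the card's own estimate of the barrier in electronic energy (the median of the other members), each member left out in turn.

The lengths come next. What does the class show for the new bond? You find a median C5-C8 length of 1.96 Å at the transition states of the class. For the bond that is given up, the count has a 10th-percentile C6-C8 length of 1.76 Å. Turn to our case, the new bond to begin with: the class card's estimate of 1.98 Å for C5-C8 at the transition state, made without this reaction, came out 0.04 Å too long. For the other bond, the class card's estimate of 1.94 Å for C6-C8 at the transition state, made without this reaction, came out 0.04 Å too short. Which of the two distances at this saddle point is the greater? In the optimised structure, C6-C8 at the transition state, 1.98 Å, is longer than C5-C8, 1.94 Å.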